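Student: Where on the path does this four-membered ring closure have its transition state, and how high is the climb?

Let us begin with what the drawing shows. The reactant is `C/C(N)=C\C(N)=O`, with labels `C/[C:4](N)=[CH:2]\[C:8](N)=[O:6]`. C4 bears a methyl group and an amino group and is drawn with a double bond to C2, which carries one hydrogen. C2 is joined to C8, and C8 bears its own amino group and the double bond to O6. The chain C4, C2, C8, O6 therefore holds four atoms in a row, and these four atoms become the ring of the product `CC1(N)C=C(N)O1`.

Now the bonds. C4-O6 forms, and it is the only new bond. C4-C2 drops to a single bond. C8-C2 rises to a double bond. C8-O6 drops to a single bond. In the product C4 has four single bonds: to the methyl group, to the amino group, to C2 and to O6.

What would one say from the structures alone? The forecaster reasoned that the amino group on C4 pushes electron density through C2 into the carbonyl group at C8. It reasoned that this conjugation would be given up when C4 becomes tetrahedral, so the product should lie above the reactant. The barrier was expected to be that energy difference with an extra increment on it. The forecaster argued that a step running toward a product above the reactant should have its transition state near the product end, with the ring almost closed. The forecaster held that one new bond and the shift of the double bonds would be coupled in one twisting motion, so it expected a path free of a hidden intermediate.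

Now we walk the path, and two conventions come before it: the level is B3LYP-D3(BJ)/def2-SVP in the gas phase and the energies are given in electronic energy, unless something else is named; a barrier is counted from the minimum at the reactant end of the path; the bond orders are of Wiberg's kind, in the IAO basis.

Look at the distance between C4 and O6 on the reactant side of the stretch: 24% into the stretch of the path in which the bonds change, the electronic energy at B3LYP-D3(BJ)/def2-SVP in the gas phase stands at 39.6 kcal/mol above the minimum at the reactant end of the path; C4-O6 is 2.19 Å long (bond order 0.17).

Next, look at the same pair of atoms toward the product side: 76% into that stretch the energy stands at 42.5 kcal/mol; C4-O6 is 1.80 Å long (bond order 0.54).

Between these two points lies the top: the transition state lies at 61% of the stretch of the path in which the bonds change. For the new bond itself, C4-O6 reaches half of its change at 55% of that stretch.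

For the height of the climb the calculation gives a 42.9 kcal/mol barrier in electronic energy above the minimum at the reactant end of the path at B3LYP-D3(BJ)/def2-SVP in the gas phase. With the energy taken again on the same geometries, the calculation gives a 39.5 kcal/mol barrier in electronic energy above the minimum at the reactant end of the path at ωB97M-V/def2-TZVP//B3LYP-D3(BJ)/def2-SVP in the gas phase.

On the height: the blind forecast of 42.0 kcal/mol for the barrier in electronic energy above the minimum at the reactant end of the path at B3LYP-D3(BJ)/def2-SVP in the gas phase came out 0.9 kcal/mol too low, which counts as a hit. On the place of the top: the blind forecast that the transition state would be late does not hold: judged by how far the bond changes have come, the transition state is central. On the course of the path: the forecast that the path would run in one stage holds: the path has a single stage.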